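Start with what is drawn, and ask what it allows one to say: `[CH2:3]=[CH:4][O-:6].CC[C:1](=[CH2:8])[C:9](=O)OC>>CC/[C:1]([CH2:8][CH2:3][CH:4]=[O:6])=[C:9](\[O-])OC`. On the left, C3 is a methylene end doubly bonded to C4, and C4 carries O6, the oxygen with the formal negative charge. In the other molecule, C8 is a methylene end doubly bonded to C1. C1 carries an ethyl group and the ester carbon C9, which holds a carbonyl oxygen and a methoxy group. Which bonds have to change? C3-C8 forms as the new bond. C3-C4 drops to a single bond and C4-O6 rises to a double bond. C8-C1 drops to a single bond, C1-C9 rises to a double bond, and the bond from C9 to its carbonyl oxygen drops to a single bond. On the right, the formal negative charge stands on an oxygen of C9. The step drawn here, read from left to right, is a Michael addition of an enolate or phenolate through carbon.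

What should such a step cost? The forecaster reasoned that an ester is a moderate acceptor. It expected the ethyl group on C1 to add a little to the barrier. The forecaster judged that swapping a carbon-carbon pi bond for a sigma bond should be clearly favourable. It expected some cost from ending on an ester enolate in place of an aldehyde enolate. The forecaster concluded that the step should run moderately downhill.

A number needs a definition before it can answer anything. Barriers are counted from the separated molecules; the geometries were optimised in that medium too; unless something else is named they are given in electronic energy, in a conductor-like polarizable continuum model of dimethyl sulfoxide, at ωB97M-V/def2-TZVP//B3LYP-D3(BJ)/ma-def2-SVP (with p functions on hydrogen). How high, then, is the saddle point? The calculation finds a barrier of 10.7 kcal/mol in electronic energy above the separated molecules at ωB97M-V/def2-TZVP//B3LYP-D3(BJ)/ma-def2-SVP (with p functions on hydrogen) in a conductor-like polarizable continuum model of dimethyl sulfoxide. The blind forecast of 12.0 kcal/mol for the barrier in electronic energy above the separated molecules at ωB97M-V/def2-TZVP//B3LYP-D3(BJ)/ma-def2-SVP (with p functions on hydrogen) in a conductor-like polarizable continuum model of dimethyl sulfoxide was 1.3 kcal/mol too high, which counts as a hit.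

Is that the barrier to carry away? With zero-point energy included, the step has a barrier of 11.7 kcal/mol in electronic energy with zero-point energy above the separated molecules at ωB97M-V/def2-TZVP//B3LYP-D3(BJ)/ma-def2-SVP (with p functions on hydrogen) in a conductor-like polarizable continuum model of dimethyl sulfoxide. Enthalpy gives a barrier of 11.5 kcal/mol in enthalpy above the separated molecules at ωB97M-V/def2-TZVP//B3LYP-D3(BJ)/ma-def2-SVP (with p functions on hydrogen) in a conductor-like polarizable continuum model of dimethyl sulfoxide. The free energy of activation is the free-energy difference between the saddle point and the separated molecules, the quantity on which a rate constant depends exponentially. The harmonic treatment yields a barrier of 22.5 kcal/mol in free energy (harmonic, 1 atm) above the separated molecules at ωB97M-V/def2-TZVP//B3LYP-D3(BJ)/ma-def2-SVP (with p functions on hydrogen) in a conductor-like polarizable continuum model of dimethyl sulfoxide. Treating the low modes after Grimme yields a barrier of 23.4 kcal/mol in free energy (low modes after Grimme, 1 atm) above the separated molecules at ωB97M-V/def2-TZVP//B3LYP-D3(BJ)/ma-def2-SVP (with p functions on hydrogen) in a conductor-like polarizable continuum model of dimethyl sulfoxide. What does the standard state change? The harmonic treatment now comes to a barrier of 20.6 kcal/mol in free energy (harmonic, 1 M) above the separated molecules at ωB97M-V/def2-TZVP//B3LYP-D3(BJ)/ma-def2-SVP (with p functions on hydrogen) in a conductor-like polarizable continuum model of dimethyl sulfoxide. The low-mode treatment comes to a barrier of 21.5 kcal/mol in free energy (low modes after Grimme, 1 M) above the separated molecules at ωB97M-V/def2-TZVP//B3LYP-D3(BJ)/ma-def2-SVP (with p functions on hydrogen) in a conductor-like polarizable continuum model of dimethyl sulfoxide.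

How much hangs on the choice of method? The barrier in electronic energy above the separated molecules in a conductor-like polarizable continuum model of dimethyl sulfoxide, always with the saddle point and the minima on both sides as optimised at B3LYP-D3(BJ)/ma-def2-SVP (with p functions on hydrogen), comes to 5.1 kcal/mol at B3LYP-D3(BJ)/ma-def2-SVP (with p functions on hydrogen), 9.1 kcal/mol at M06-2X/def2-TZVP, 4.4 kcal/mol at PBE0-D3(BJ)/def2-TZVP and 10.7 kcal/mol at ωB97M-V/def2-TZVP.

And how much hangs on the continuum? Going from the gas phase to a conductor-like polarizable continuum model of dichloromethane at B3LYP-D3(BJ)/ma-def2-SVP (with p functions on hydrogen), both on the geometries optimised in a conductor-like polarizable continuum model of dimethyl sulfoxide, in electronic energy, raises the barrier, counted from the separated molecules, by 16.5 kcal/mol. Next, going from the gas phase to a conductor-like polarizable continuum model of dimethyl sulfoxide at B3LYP-D3(BJ)/ma-def2-SVP (with p functions on hydrogen), both on the geometries optimised in a conductor-like polarizable continuum model of dimethyl sulfoxide, in electronic energy, raises the barrier, counted from the separated molecules, by 18.2 kcal/mol. Finally, going from the gas phase to a conductor-like polarizable continuum model of water at B3LYP-D3(BJ)/ma-def2-SVP (with p functions on hydrogen), both on the geometries optimised in a conductor-like polarizable continuum model of dimethyl sulfoxide, in electronic energy, raises the barrier, counted from the separated molecules, by 18.4 kcal/mol.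

Where does the step lead? The path has a -5.9 kcal/mol reaction energy in electronic energy between the minima at the two ends of the path at ωB97M-V/def2-TZVP//B3LYP-D3(BJ)/ma-def2-SVP (with p functions on hydrogen) in a conductor-like polarizable continuum model of dimethyl sulfoxide. It also has a -5.7 kcal/mol reaction energy in electronic energy between the minima at the two ends of the path at B3LYP-D3(BJ)/ma-def2-SVP (with p functions on hydrogen) in a conductor-like polarizable continuum model of dimethyl sulfoxide. The step closes with a -9.0 kcal/mol reaction energy in electronic energy between the separate, relaxed molecules of the two sides at ωB97M-V/def2-TZVP//B3LYP-D3(BJ)/ma-def2-SVP (with p functions on hydrogen) in a conductor-like polarizable continuum model of dimethyl sulfoxide. The blind forecast of -12.0 kcal/mol for the reaction energy in electronic energy between the separate, relaxed molecules of the two sides at ωB97M-V/def2-TZVP//B3LYP-D3(BJ)/ma-def2-SVP (with p functions on hydrogen) in a conductor-like polarizable continuum model of dimethyl sulfoxide was 3.0 kcal/mol too low.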